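`C[Si](C)(C)C/[CH:5]=[CH:9]/[O:4][CH2:8][CH:1]=[CH2:6]`

The bond C5-C6 forms and the bond O4-C8 breaks. Four further bonds change their drawn order in the same step: C9-O4 rises to a double bond, C8-C1 rises to a double bond, C5-C9 drops to a single bond, and C1-C6 drops to a single bond. The reactant, `C[Si](C)(C)C/[CH:5]=[CH:9]/[O:4][CH2:8][CH:1]=[CH2:6]`, is an open-chain ether with no ring in it. The six reacting atoms lie along one chain that runs C5, C9, O4, C8, C1, C6, with the oxygen atom O4 between two carbon arms. One arm is the two-carbon unit of C9 and C5, joined to O4 through C9. O4 and the substituent on C5 stand on opposite sides of the drawn double bond of this arm. The other arm is the three-carbon unit of C8, C1 and C6, joined to O4 through the methylene carbon C8 and ending in the methylene end C6. Hydrogen is the sole substituent on C9, C8, C1 and C6. C5 alone carries a group other than hydrogen: a trimethylsilylmethyl group, whose methylene carbon links C5 to a silicon atom bearing three methyl groups. At the transition state the reacting atoms form a ring of six atoms, in a chair shape. The product, `C[Si](C)(C)C[C@@H:5]([CH2:6][CH:1]=[CH2:8])[CH:9]=[O:4]`, is an open-chain aldehyde, again without a ring. C9 is the aldehyde carbon, with O4 as its oxygen and one hydrogen. C5 stands next to it and bears four different groups: C9, the trimethylsilylmethyl group, one hydrogen, and C6. It is a stereocentre, drawn with one configuration. From C6 the chain continues through C1 to the methylene end C8, so the three-carbon unit is now attached at its other end. The trimethylsilylmethyl group stays on C5, with its silicon atom and three methyl groups as in the reactant. 53 reactions that we have computed ourselves make up a card of this reaction's class: each, as drawn, a Claisen-type [3,3]-sigmatropic rearrangement of an allyl vinyl or allyl aryl ether, sulfide or amine, each with a path that joins its two ends; all of them are computed here along the path that passes through a chair-shaped saddle point, start from a 1-substituted allyl vinyl ether, and vary in the (E) group on the end carbon of the vinyl part. At ωB97M-V/def2-TZVP//B3LYP-D3(BJ)/def2-SVP in the gas phase, all energies are electronic; a barrier counts from the minimum at the reactant end of the path. Eight of ten barriers of the card lie between 28.3 kcal/mol and 32.2 kcal/mol; the median is 30.5 kcal/mol. Tried on its own members, each left out in turn, the median of the others misses the calculated barrier by 1.0 kcal/mol on the mean; 79% of these estimates lie within two kcal/mol. Made without this reaction, the estimate is 30.5 kcal/mol. Calculated, the barrier is 29.5 kcal/mol. Against the card's middle eight tenths this barrier lies inside the span. The estimate is 1.0 kcal/mol too high; this miss is about as large as the card's mean error, 1.0 kcal/mol. At the saddle point, for C5-C6 the card's middle eight tenths run from 2.35 Å to 2.40 Å, the card's estimate is 2.37 Å, the calculated length 2.37 Å; for O4-C8 the card's middle eight tenths run from 1.92 Å to 1.98 Å, the card's estimate is 1.95 Å, the calculated length 1.93 Å. Judged by how far the bond changes have come, the transition state is central.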